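In `C(C[CH2:2][Br:1])C[N:9](C)[C@@H](C(C)(C(=O)NCC1CC1)C)c1cccc(c1)O>>C1CC1CNC(C([C@H]([N+:9]1(C)[CH2:2]CCC1)c1cc(O)ccc1)(C)C)=O.[Br-:1]` two bonds have to change: N9-C2 forms and C2-Br1 breaks. The drawing shows a displacement of bromide by an amine of the same chain, which closes a ring.

What sits on the reacting atoms? N9 carries a methyl group, a chain of four carbons with C2 as its terminal atom, and a carbon bearing one hydrogen and a hydroxyphenyl ring. That carbon is also joined to a quaternary carbon with two methyl groups and an amide, whose nitrogen holds a cyclopropylmethyl group. C2 carries two hydrogens and Br1 besides its link to the chain. The product holds a ring of five atoms, one nitrogen and four carbons. There N9 has four carbon neighbours, and bromide stands alone as an anion.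

A careful reader needs the geometry of three pictures. What does the breaking bond measure in the reactant? The computed structure shows C2-Br1 of length 1.95 Å in the path's first minimum. And at the saddle point, where both bonds are changing? The transition state shows 2.02 Å for N9-C2 and 2.53 Å for C2-Br1 at the transition state. How long is the new bond in the product? The calculation gives N9-C2 measuring 1.52 Å in the path's last minimum.

Lengths alone leave open how much bonding each atom pair has. Here, Wiberg bond orders come from GFN2-xTB. What are the two values at the transition state? The computed structure carries an N9-C2 bond order of 0.36 at the saddle, beside a C2-Br1 bond order of 0.52.

Two questions on energy remain: how large is the barrier, and where does the step finish? The neural network potential OrbMol v2 yielded the energies and structures. Here, the zero is the minimum at the start of the path, with gas-phase electronic energy, unless said otherwise. The computation returns a 28.2 kcal/mol barrier. For the whole step, it comes to a reaction energy of -5.1 kcal/mol, from start to end of the path, the products lying together as an ion pair. The path started from one starting conformer. The potential was built to copy ωB97M-V/def2-TZVPD.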